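Start with the drawing: `O=[C:8]([CH:1]=[N+:3]=[N-:5])[CH2:2]Oc1ccccc1>>[N:5]#[N:3].O=[C:8]=[CH:1][CH2:2]Oc1ccccc1`. As drawn, from left to right, this step is a Wolff rearrangement. What sits at the reacting atoms? C8 is a carbonyl carbon: it carries a doubly bonded oxygen and has two carbon neighbours, C1 and C2. C1 is the diazo carbon, with one hydrogen, and it is joined to N3. N3 carries the formal positive charge, and N5, at the end of the chain, carries the formal negative charge. C2 is a methylene carbon, and its other substituent is a phenoxy group, attached through oxygen. What is the molecule on the left? A diazo ketone. And the right side? You find two molecules there. One is dinitrogen, made of N3 and N5. The other is a ketene, with C8 doubly bonded to its oxygen and to C1, and with C1 bearing one hydrogen and C2. Which bonds are gone? C1-N3 breaks, and C2-C8 breaks. Which bond is new? C2-C1 forms: C2 passes from C8 to C1. C8-C1 rises to a double bond. N3-N5 is drawn double on the left and triple on the right. Both levels are run on one set of geometries, from B3LYP-D3(BJ)/def2-SVP; a reaction energy is the difference between the separate, relaxed molecules of the two sides; the energies are electronic, in the gas phase. This step's reaction energy is -31.5 kcal/mol at M06-2X/def2-TZVP and -33.1 kcal/mol at ωB97M-V/def2-TZVP; the shift is -1.6 kcal/mol. In this class, with 110 steps counted, the same change of level shifts the reaction energy by -1.4 kcal/mol in the median, by -1.6 kcal/mol to -1.2 kcal/mol in eight of ten; among those counted, this step lies at the lower end of that span. For a further step of this class, take 1.4 kcal/mol off its reaction energy at M06-2X/def2-TZVP to estimate the one at ωB97M-V/def2-TZVP, give or take 0.2 kcal/mol (how far that span reaches from its median); such a margin covers the move from one level to the other and says nothing of the error left at the second. Worked on this step, -31.5 kcal/mol less 1.4 kcal/mol makes -32.9 kcal/mol, against -33.1 kcal/mol at ωB97M-V/def2-TZVP; the two values lie 0.2 kcal/mol apart, inside the margin.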